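`COc1ccc([C:6]2=[CH:3][C@H:9](C)[S:8](=O)(=O)[CH2:5]2)cc1`

The reacting atoms carry a para-methoxyphenyl group on C6 and a methyl group on C9, and S8 bears two oxygen atoms, as the reaction drawn in full shows: `COc1ccc([C:6]2=[CH:3][C@H:9](C)[S:8](=O)(=O)[CH2:5]2)cc1>>COc1ccc([C:6](/[CH:3]=[CH:9]/C)=[CH2:5])cc1.O=[S:8]=O`. The step drawn here, read from left to right, is a cheletropic loss of sulfur dioxide from a 3-sulfolene to a diene. The reactant is a single ring of five atoms, one sulfur and four carbons, running C6, C3, C9, S8, C5 and back to C6. Its one carbon-carbon double bond joins C6 to C3. C6 holds the aryl group and bears no hydrogen, while C3 bears one hydrogen. C9 is the stereocentre of the ring: it bears one hydrogen and the methyl group and is bonded to S8. C5 is a methylene group lying between S8 and C6. S8 is flanked by C5 and C9, and with its two oxygen atoms it forms a sulfone group. The methoxy group stands para to C6 on the benzene ring, outside the ring of five, and no bond of the benzene ring, the methoxy group or the methyl group changes in the step. Two bonds break, C9-S8 and C5-S8, and S8 departs with its two oxygen atoms as sulfur dioxide, `O=S=O`. C9-C3 rises to a double bond, C6-C5 rises to a double bond, and C3-C6 drops to a single bond. The diene `[CH2:5]=[C:6](/[CH:3]=[CH:9]/C)c1ccc(OC)cc1` is an open chain: new in it are a terminal methylene group at C5, on the carbon that keeps the aryl group, and a double bond at C3 and C9, drawn trans, which leaves C9 with one hydrogen and the methyl group and no longer a stereocentre. The geometries come from B3LYP-D3(BJ)/def2-SVP; the barriers, electronic energies in the gas phase, count from the reactant at its lowest located minimum. 19.4 kcal/mol at B3LYP/def2-SVP, 19.6 kcal/mol at B3LYP-D3(BJ)/def2-SVP: this step's barrier moves by +0.2 kcal/mol between the two. Eight of ten of the 477 steps of its class computed alike show a move between -1.0 kcal/mol and +1.1 kcal/mol, with a median of 0.0 kcal/mol: this step lies inside that span. Between B3LYP/def2-SVP and B3LYP-D3(BJ)/def2-SVP the class's median move is small, 0.0 kcal/mol: on a next step of this class computed alike it is the allowance that counts: 1.1 kcal/mol around the barrier at B3LYP/def2-SVP with the median added, as in eight of ten or more of these steps. On this step itself 19.4 kcal/mol with the median added gives 19.4 kcal/mol, 0.2 kcal/mol from the 19.6 kcal/mol at B3LYP-D3(BJ)/def2-SVP: within that allowance. With the geometries unchanged, a better level, ωB97M-V/def2-TZVP, gives this step a barrier of 32.5 kcal/mol.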